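Two new bonds have to be made in `C[N-:4][N+:3]#[C:5]c1ccc(F)cc1.C[C:9]#[C:8]C(F)F>>C[n:4]1[n:3][c:5](-c2ccc(F)cc2)[c:9](C)[c:8]1C(F)F`: C5-C9 and N4-C8. The drawing severs no connection between atoms, so the task is one of joining two chains at both of their ends. The step drawn here, read from left to right, is a 1,3-dipolar cycloaddition of a nitrile imine to an alkyne.

In the nitrile imine `C[N-:4][N+:3]#[C:5]c1ccc(F)cc1` the chain runs from N4 through N3 to C5. N4 carries a methyl group and a formal negative charge, N3 carries a formal positive charge, and C5 carries the fluorophenyl group, with N3 and C5 joined by a triple bond. In the alkyne `C[C:9]#[C:8]C(F)F` the triple bond lies between C9 and C8; C9 bears a methyl group and C8 a difluoromethyl group. The product `C[c:9]1[c:5](-c2ccc(F)cc2)[n:3][n:4](C)[c:8]1C(F)F` has a five-membered ring. Its members, going round the ring, are N4, N3, C5, C9 and C8. The drawn product is the one in which C9 is bonded to C5 and C8 to N4, which leaves the methyl group of C9 beside the fluorophenyl group on C5, and the difluoromethyl group of C8 beside the methyl group on N4. C5-N3 and C9-C8 stand as triple bonds on the left and as ring bonds on the right. N3 takes part in neither new bond and ends up between N4 and C5.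

Along the path, bond orders are Wiberg bond orders in the IAO basis. For the energies, unless something else is named, an energy here is an electronic energy at B3LYP-D3(BJ)/def2-SVP in the gas phase, and a barrier is counted from the complex of the two partners.

The atom pairs to watch are C5 with C9 and N4 with C8, and at 1% of the stretch of the path in which the bonds change the electronic energy at B3LYP-D3(BJ)/def2-SVP in the gas phase is 6.3 kcal/mol above the complex of the two partners, with C5-C9 at 2.65 Å (bond order 0.07), N4-C8 at 2.60 Å (0.07). Where does the transition state lie? The transition state comes at 22% of the stretch of the path in which the bonds change. How high is the transition state? The calculation finds an 8.8 kcal/mol barrier in electronic energy above the complex of the two partners at B3LYP-D3(BJ)/def2-SVP in the gas phase. Beside it stands a 10.5 kcal/mol barrier in electronic energy above the complex of the two partners at ωB97M-V/def2-TZVP//B3LYP-D3(BJ)/def2-SVP in the gas phase. How far have the bond changes come at that saddle point? Judged by how far the bond changes have come at the transition state, 16% on average (under 40% early, over 60% late), the transition state is early; the per cent of the stretch says where it lies on the way, which is another measure. The path has a single stage.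

The same two atom pairs, C5 with C9 and N4 with C8, then give the next view of the path: at 75% of the stretch of the path in which the bonds change the electronic energy at B3LYP-D3(BJ)/def2-SVP in the gas phase is 41.0 kcal/mol below the complex of the two partners, with C5-C9 at 1.63 Å (bond order 1.01), N4-C8 at 1.78 Å (0.87). The point at 75% of that stretch is not the path's end: its energy stands 61.5 kcal/mol above the minimum at the product end of the path. The computed step as a whole comes with a reaction energy of -102.5 kcal/mol in electronic energy between the minima at the two ends of the path at B3LYP-D3(BJ)/def2-SVP in the gas phase.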